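`C/[N+:4]([CH2-:1])=[CH:2]/[C:5](C)=O.CO[CH:3]=[CH2:6]>>CO[C@@H:3]1[CH2:1][N:4](C)[C@H:2]([C:5](C)=O)[CH2:6]1`

`C/[N+:4]([CH2-:1])=[CH:2]/C.CO[CH:3]=[CH2:6]>>CO[C@@H:3]1[CH2:1][N:4](C)[C@H:2](C)[CH2:6]1`

As drawn, from left to right, either reaction is a 1,3-dipolar cycloaddition of an azomethine ylide to an alkene.

What stays the same in both reactions: the alkene, the ring that closes and the bonds that are made. On the alkene, C3 carries a methoxy group and C6 is the terminal methylene. In the acetyl member and the methyl member alike, the ylide is a chain of three atoms: C1 is a methylene end with the formal minus charge, N4 holds the formal plus charge and a methyl group, and C2 is a methine carbon double-bonded to N4. Two bonds form: C2-C6 and C1-C3. No bond breaks outright as drawn; C3-C6 drops to a single bond, and N4 ends up neutral with three single bonds. The one change sits directly on C2, an atom that gains a bond. In the acetyl member C2 carries an acetyl group, attached through its carbonyl carbon C5, and that carbonyl stays as drawn; in the methyl member C2 carries a methyl group. Each product is a neutral saturated five-membered ring, a pyrrolidine, running N4, C1, C3, C6, C2, with the methoxy group on C3 and the varied group still on C2.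

Which barrier is the lower is said only for gaps over 1.0 kcal/mol; the energies at both levels rest on the geometries optimised at B3LYP-D3(BJ)/def2-SVP; the barriers are given in electronic energy, in the gas phase; the zero of both barriers is the separated molecules.

The barriers at M06-2X/def2-TZVP are 10.0 kcal/mol for the acetyl member and 4.8 kcal/mol for the methyl member, a gap of 5.2 kcal/mol with the methyl member as the lower.

The acetyl member comes to a barrier of 9.9 kcal/mol at ωB97M-V/def2-TZVP, the methyl member to one of 4.7 kcal/mol: the methyl member has the lower barrier, by 5.2 kcal/mol.

Between M06-2X/def2-TZVP and ωB97M-V/def2-TZVP the two barriers move by -0.1 kcal/mol (the acetyl member) and -0.1 kcal/mol (the methyl member): taken as the methyl member's barrier less the acetyl member's, the gap is -5.2 kcal/mol before the change and after, the same to the tenth.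

Over 93 counted pairs, made of 110 reactions of this class, a barrier's move has a median size of 0.2 kcal/mol, a gap's move one of 0.2 kcal/mol, and eight of ten gaps move by no more than 0.4 kcal/mol; where the gap is called at M06-2X/def2-TZVP, in 60 pairs, the order holds at ωB97M-V/def2-TZVP in 56, turns in none and is too close to call in 4; this pair is one of those counted.

Turning to a further pair of the class, the gap at M06-2X/def2-TZVP stands for the gap at ωB97M-V/def2-TZVP, give or take 0.4 kcal/mol in eight cases of ten; the barriers themselves move no further in this class: 0.2 kcal/mol in the median against 0.2 kcal/mol; these numbers are on the change of level alone, not on how true either level is.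

With 0.0 kcal/mol, the move of this pair's gap lies within the allowance of 0.4 kcal/mol; the order of the two holds, with the methyl member the lower at M06-2X/def2-TZVP as at ωB97M-V/def2-TZVP.

How often such an estimate holds was counted on some computed cases of the class; for further cases it may hold less often.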